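At the saddle point of `C[C:4](C)=[O+:9][O-:2].N#Cc1cccc([SH:8])c1>>C[C:4](C)([O:9][OH:2])[S:8]c1cccc(C#N)c1`, how long are the bonds that are being made and broken?

As drawn, from left to right, this step is an addition of the S-H bond of a single thiol molecule across a carbonyl oxide, computed in the gas phase.

Partner A is `C[C:4](C)=[O+:9][O-:2]`, which bears O2, C4 and O9, and partner B is `N#Cc1cccc([SH:8])c1`, which bears H8 and S8.

The drawing settles what surrounds the reacting atoms. In partner A, C4 carries two methyl groups and a double bond to O9, which bears the formal positive charge, while O2 at the end of the chain bears the formal negative charge. In partner B, S8 carries H8 and stands on a benzene ring, with a cyano group meta to it.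

Two bonds form, C4-S8 and O2-H8, and S8-H8 breaks, while C4-O9 drops to a single bond. Three questions remain open. Where does the saddle point lie between the two ends of the path? Does H8 leave S8 and arrive on O2 in one motion? And which partner gives up electrons on the way?

The optimised saddle point has 2.85 Å for C4-S8 and 1.40 Å for O2-H8 and 1.53 Å for S8-H8 at the transition state. Against these stand C4-S8 at 1.90 Å and O2-H8 at 0.98 Å at the product end of the path, and S8-H8 at 1.38 Å at the reactant end of the path.

Lengths alone give no common scale for bonds between different atoms, and bond orders supply one. Charges are IAO charges and bond orders are Wiberg bond orders in the IAO basis, at B3LYP-D3(BJ)/def2-SVP. C4-S8 stands at 16% of its change in bond order at the transition state, O2-H8 stands at 29% of its change in bond order and S8-H8 stands at 28% of its change in bond order. Over the whole step, the three forming and breaking bonds have made 24% of their change in bond order on average, and this is an early transition state.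

Now the hydrogen in transit. O2-H8 and S8-H8 are about equally far along at the transition state, and along the path O2-H8 and S8-H8 change together. As for the profile, the path runs in one stage.

The flow of electrons comes next. At the saddle point, partner A has given up 0.11 e of charge at the transition state, and partner B has taken up 0.11 e of charge at the transition state. Turning to the frontier orbitals of the separate partners, the gap from the HOMO of partner B to the LUMO of partner A at B3LYP-D3(BJ)/def2-SVP, 5.0 eV, is larger than the gap from the HOMO of partner A to the LUMO of partner B at B3LYP-D3(BJ)/def2-SVP, 4.3 eV.

How high is the climb, and where does it end? The setting, unless another is named: free energy (harmonic, 1 M), ωB97M-V/def2-TZVP//B3LYP-D3(BJ)/def2-SVP, the gas phase, with a barrier measured from the complex of the two partners. The calculation places the saddle point at a barrier of 4.9 kcal/mol above the complex of the two partners, in free energy (harmonic, 1 M) at ωB97M-V/def2-TZVP//B3LYP-D3(BJ)/def2-SVP in the gas phase. The step closes with a reaction energy of -25.9 kcal/mol between the minima at the two ends of the path, in free energy (harmonic, 1 M) at ωB97M-V/def2-TZVP//B3LYP-D3(BJ)/def2-SVP in the gas phase.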